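The reaction `C[C:9](=O)[C@:3]1(C)[CH:1]=[CH:6][C:2](F)=[CH:8]1>>C[C:9](=O)[C@@H:8]1[C:3](C)=[CH:1][CH:6]=[C:2]1F` has one bond to make and one to break: C9-C8 forms and C9-C3 breaks. The acyl carbon C9 leaves C3, which keeps its methyl group, and settles on C8, the ring neighbour that carries a hydrogen on both sides of the arrow. The ring holds five carbon atoms. The fluorine stays on C2. The double bonds of the ring move as well: C3-C1 rises to a double bond, C2-C6 rises to a double bond, C8-C2 drops to a single bond, and C6-C1 drops to a single bond.

As drawn, from left to right, this step is a [1,5]-sigmatropic shift of an acyl group around a cyclopentadiene ring.

How high is the climb to the saddle point of this step? Does that figure stay where it is when the kind of energy changes? And from which point is it counted?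

A height needs a convention before it means anything. Here the level is ωB97M-V/def2-TZVP//B3LYP-D3(BJ)/def2-SVP in the gas phase, energies are told in electronic energy and a barrier is measured from the reactant at its lowest located minimum, save where something else is named. The calculation arrives at a barrier of 24.0 kcal/mol in electronic energy above the reactant at its lowest located minimum at ωB97M-V/def2-TZVP//B3LYP-D3(BJ)/def2-SVP in the gas phase.

What becomes of that figure once the vibrations of the molecule enter? Zero-point energy is the vibrational energy that a molecule holds even in its lowest vibrational state. With it, the count comes to a barrier of 23.1 kcal/mol in electronic energy with zero-point energy above the reactant at its lowest located minimum at ωB97M-V/def2-TZVP//B3LYP-D3(BJ)/def2-SVP in the gas phase. Going from electronic energy to electronic energy with zero-point energy at B3LYP-D3(BJ)/def2-SVP in the gas phase moves the barrier, counted from the reactant at its lowest located minimum, by 0.9 kcal/mol: the two values count as about the same.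

Enthalpy is the next kind to place. The step then has a barrier of 22.9 kcal/mol in enthalpy above the reactant at its lowest located minimum at ωB97M-V/def2-TZVP//B3LYP-D3(BJ)/def2-SVP in the gas phase. Going from electronic energy to enthalpy at B3LYP-D3(BJ)/def2-SVP in the gas phase lowers the barrier, counted from the reactant at its lowest located minimum, by 1.1 kcal/mol.

And free energy? The harmonic treatment gives a barrier of 23.9 kcal/mol in free energy (harmonic, 1 atm) above the reactant at its lowest located minimum at ωB97M-V/def2-TZVP//B3LYP-D3(BJ)/def2-SVP in the gas phase. Going from electronic energy to free energy (harmonic, 1 atm) at B3LYP-D3(BJ)/def2-SVP in the gas phase moves the barrier, counted from the reactant at its lowest located minimum, by 0.1 kcal/mol: the two values count as about the same.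

What does a separate treatment of the low modes do? The free energy then stands at a barrier of 23.5 kcal/mol in free energy (low modes after Grimme, 1 atm) above the reactant at its lowest located minimum at ωB97M-V/def2-TZVP//B3LYP-D3(BJ)/def2-SVP in the gas phase. Going from electronic energy to free energy (low modes after Grimme, 1 atm) at B3LYP-D3(BJ)/def2-SVP in the gas phase moves the barrier, counted from the reactant at its lowest located minimum, by 0.5 kcal/mol: the two values count as about the same.

Which standard state is taken is the remaining choice among the kinds of energy. With harmonic modes the count is a barrier of 23.9 kcal/mol in free energy (harmonic, 1 M) above the reactant at its lowest located minimum at ωB97M-V/def2-TZVP//B3LYP-D3(BJ)/def2-SVP in the gas phase. With the low modes treated apart it is a barrier of 23.5 kcal/mol in free energy (low modes after Grimme, 1 M) above the reactant at its lowest located minimum at ωB97M-V/def2-TZVP//B3LYP-D3(BJ)/def2-SVP in the gas phase.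

From where is the barrier counted? So far the count has started from the reactant at its lowest located minimum. A second starting point lies on the path itself. Counted from there, the step has a barrier of 23.9 kcal/mol in electronic energy above the minimum at the reactant end of the path at ωB97M-V/def2-TZVP//B3LYP-D3(BJ)/def2-SVP in the gas phase.

Where does the step lead?

The step has a -1.2 kcal/mol reaction energy in electronic energy between the minima at the two ends of the path at ωB97M-V/def2-TZVP//B3LYP-D3(BJ)/def2-SVP in the gas phase. The step shows a -2.4 kcal/mol reaction energy in electronic energy between the minima at the two ends of the path at B3LYP-D3(BJ)/def2-SVP in the gas phase.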